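The bonds to make and break in `N#Cc1cccc([C:5]2=[CH:6][CH2:9][CH2:3]2)c1>>N#Cc1cccc([C:5]([CH:6]=[CH2:9])=[CH2:3])c1`: C9-C3 breaks, and no pair of atoms that stood apart in the reactant ends up joined. Everything else is a change in where the double bonds stand. C9-C6 rises to a double bond. C5-C3 rises to a double bond. C6-C5 drops to a single bond.

Left side, atom by atom. The ring is a four-membered all-carbon ring, a cyclobutene, and going round it gives C5, C6, C9, C3 and back to C5. C5 and C6 share the ring double bond. C5 also carries the aryl group, a six-membered ring with the cyano group meta to the point of attachment. C6 has one hydrogen. C9 and C3 are the two methylene carbons, bonded to each other, and that bond is the one to cut.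

Right side. With C9-C3 gone, C3 has C5 as its one carbon neighbour and C9 has C6 as its one carbon neighbour, so the ring has opened to a chain running C3, C5, C6, C9. This is a butadiene with methylene carbons at both ends and the aryl group on the inner carbon C5.

Bookkeeping on the chain carbons: the reactant has three single bonds and one double bond among them, the product two double bonds and one single bond. No hydrogen moves: C6 has one on both sides, C3 and C9 have two on both sides. No bond of the aryl ring or the cyano group changes as drawn. One reactant, one product, one saddle point between them.

So what does opening this ring cost?

Each number in a solvent rests on single points at the gas-phase geometries, in electronic energy at B3LYP-D3(BJ)/def2-SVP, and is set against the gas phase; the barrier is counted from the minimum at the reactant end of the path; up to 0.5 kcal/mol counts as about the same. For breaking C9-C3, the calculation finds a barrier of 35.4 kcal/mol in the gas phase. Acetonitrile lowers the barrier by 0.1 kcal/mol in the conductor-like model and raises it by 0.9 kcal/mol in SMD: the first counts as about the same as in the gas phase. Toluene leaves the barrier unchanged to the tenth of a kcal/mol in the conductor-like model and raises it by 1.1 kcal/mol in SMD: the first counts as about the same as in the gas phase. Between the two solvents in the conductor-like model the barrier differs by 0.1 kcal/mol, which counts as about the same. By charge is meant the IAO charge. The labelled atoms are the ring carbons of the cyclobutene as drawn, C5, C6, C9 and C3: C9-C3 breaks, C9-C6 and C5-C3 rise to double bonds, and C6-C5 drops to a single bond. Signs aside, the labelled atoms bear about as much charge at the transition state as at the reactant end of the path. Of every 100 steps computed alike whose labelled atoms bear about as much charge, signs aside, at the transition state, acetonitrile in the conductor-like model lowers the barrier in 51, leaves it about the same in 33 and raises it in 16: this step is one of the 33 with about the same barrier; in SMD acetonitrile raises this step's barrier.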